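How high is the barrier of this step, and how far does that number differ from one level of theory to the next?

Start with the ring in which the bonds change. At the saddle point of `CO[C:8]([C:9](C)=[CH2:5])=[CH2:7].FC[CH:6]=[O:4]>>CO[C:8]1=[C:9](C)[CH2:5][O:4][C@H:6](CF)[CH2:7]1`, the reacting atoms form a ring of six atoms, C7, C8, C9, C5, O4 and C6, and the transition state is exo. Now read the drawn structures around those atoms. C8 carries the methoxy group, C9 a methyl group and C6 the fluoromethyl group. Two bonds form, C7-C6 and C5-O4. C8-C9 rises to a double bond. C7-C8 drops to a single bond, C9-C5 drops to a single bond, and C6-O4 drops to a single bond.

As drawn, from left to right, this step is a hetero-Diels-Alder reaction of a diene with a heterodienophile.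

The saddle point and the minima on both sides were optimised at B3LYP-D3(BJ)/def2-SVP, and every other level here is a single point on those geometries. How high is the saddle point at the level of the geometry, what energy lies between the two sides, and what does each further level make of these two quantities?

Unless something else is named, barriers are counted from the separated molecules and given in electronic energy, in the gas phase, at B3LYP-D3(BJ)/def2-SVP. For this step the calculation gives a barrier of 13.8 kcal/mol above the separated molecules, in electronic energy at B3LYP-D3(BJ)/def2-SVP in the gas phase. Between its two sides lies a reaction energy of -28.0 kcal/mol between the separate, relaxed molecules of the two sides, in electronic energy at B3LYP-D3(BJ)/def2-SVP in the gas phase.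

Now the other levels, one name at a time. Two of the levels share the basis set of the geometry. What does the first of these make of the same saddle point? Computed there, the step has a barrier of 20.2 kcal/mol above the separated molecules, in electronic energy at B3LYP/def2-SVP//B3LYP-D3(BJ)/def2-SVP in the gas phase. The two sides are separated by a reaction energy of -22.7 kcal/mol between the separate, relaxed molecules of the two sides, in electronic energy at B3LYP/def2-SVP//B3LYP-D3(BJ)/def2-SVP in the gas phase. From B3LYP-D3(BJ)/def2-SVP to B3LYP/def2-SVP//B3LYP-D3(BJ)/def2-SVP the barrier, counted from the separated molecules, rises by 6.4 kcal/mol; both barriers are in electronic energy in the gas phase.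

The second level on that basis set comes next. Here the step has a barrier of 11.7 kcal/mol above the separated molecules, in electronic energy at PBE0-D3(BJ)/def2-SVP//B3LYP-D3(BJ)/def2-SVP in the gas phase. Between the two sides the calculation places a reaction energy of -36.4 kcal/mol between the separate, relaxed molecules of the two sides, in electronic energy at PBE0-D3(BJ)/def2-SVP//B3LYP-D3(BJ)/def2-SVP in the gas phase. From B3LYP-D3(BJ)/def2-SVP to PBE0-D3(BJ)/def2-SVP//B3LYP-D3(BJ)/def2-SVP the barrier, counted from the separated molecules, falls by 2.1 kcal/mol; both barriers are in electronic energy in the gas phase.

Two levels remain, and they share a basis set of their own. What happens when the functional of the geometry stays and only the basis set is exchanged? The step then has a barrier of 17.9 kcal/mol above the separated molecules, in electronic energy at B3LYP-D3(BJ)/def2-TZVP//B3LYP-D3(BJ)/def2-SVP in the gas phase. Its two sides are separated by a reaction energy of -20.5 kcal/mol between the separate, relaxed molecules of the two sides, in electronic energy at B3LYP-D3(BJ)/def2-TZVP//B3LYP-D3(BJ)/def2-SVP in the gas phase. From B3LYP-D3(BJ)/def2-SVP to B3LYP-D3(BJ)/def2-TZVP//B3LYP-D3(BJ)/def2-SVP the barrier, counted from the separated molecules, rises by 4.1 kcal/mol; both barriers are in electronic energy in the gas phase.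

One name is left. On the same geometries the calculation arrives at a barrier of 21.0 kcal/mol above the separated molecules, in electronic energy at M06-2X/def2-TZVP//B3LYP-D3(BJ)/def2-SVP in the gas phase. The two sides lie apart by a reaction energy of -27.5 kcal/mol between the separate, relaxed molecules of the two sides, in electronic energy at M06-2X/def2-TZVP//B3LYP-D3(BJ)/def2-SVP in the gas phase. From B3LYP-D3(BJ)/def2-SVP to M06-2X/def2-TZVP//B3LYP-D3(BJ)/def2-SVP the barrier, counted from the separated molecules, rises by 7.2 kcal/mol; both barriers are in electronic energy in the gas phase.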